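The bonds to break in `C[Si](C)(C)C[C:7]1=[CH:1][C@@H:3](C)[C:9](=[O:8])[CH2:5]1>>C[Si](C)(C)C[C:7](/[CH:1]=[CH:3]\C)=[CH2:5].[C-:9]#[O+:8]` are C3-C9 and C5-C9, the two ring bonds that hold the carbonyl carbon C9 to its carbon neighbours. The step drawn here, read from left to right, is a cheletropic loss of carbon monoxide from a cyclic ketone to a diene. The reactant is a carbocycle of five ring atoms, running C7, C1, C3, C9, C5 and closing back on C7. C9 is the ketone carbon, doubly bonded to O8 and singly bonded to C3 and C5, and it bears no hydrogen. C3 carries one hydrogen and a methyl group and is the one stereocentre of the ring. C5 is a methylene carbon with two hydrogens. C1 and C7 are the two alkene carbons: C1 bears one hydrogen, and C7 bears the trimethylsilylmethyl group, whose methylene carbon links C7 to a silicon atom with three methyl groups. C3 and C5 each stand between C9 and one alkene carbon. No new bond forms between atoms that are separate in the reactant. C9 and O8 leave as carbon monoxide, in which C9-O8 rises to a triple bond. The four ring carbons that remain make up an open diene: C3-C1 rises to a double bond, C7-C5 rises to a double bond, and C1-C7 drops to a single bond. C5 is now a terminal methylene carbon. C3 keeps its hydrogen and methyl group but is no longer a stereocentre, and the new double bond at C3 is drawn cis, with C7 and the methyl group on the same side. The trimethylsilylmethyl group stays on C7, now an inner carbon of the diene. Counted from the reactant at its lowest located minimum: electronic energies, gas phase, geometries from B3LYP-D3(BJ)/def2-SVP throughout. This step's barrier is 57.0 kcal/mol at M06-2X/def2-TZVP and 59.6 kcal/mol at ωB97M-V/def2-TZVP: it moves by +2.6 kcal/mol. For that change the class's median is +2.4 kcal/mol over 378 steps computed alike; eight of ten lie between +2.0 kcal/mol and +2.7 kcal/mol; this step lies inside that span. The barrier at M06-2X/def2-TZVP with the class's median added came within 0.4 kcal/mol of the barrier at ωB97M-V/def2-TZVP in eight of ten or more of these steps: allow for as much on a next step of the class. This step's own sum, 59.4 kcal/mol, misses its barrier at ωB97M-V/def2-TZVP by 0.2 kcal/mol: within the allowance.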